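The first reaction is `C[O:5][C:4](C)(O)[NH:12][NH:10]C>>C[O:5][NH:12][C:4](C)(O)[NH:10]C`, and the second reaction is `C[C:1]1=[N:9]C[CH2:2]O1>>C[C:1]1=[O+][CH-:2]C[NH:9]1`. Labels mark the atoms whose bonds change; the other atoms are carried along without labels.

What goes into the first reaction? The reactant `C[O:5][C:4](C)(O)[NH:12][NH:10]C` is an open chain built around the carbon C4. C4 carries four different groups: a methyl group, a hydroxyl group, a methoxy group bound through O5, and the nitrogen N12. N12 bears one hydrogen and is joined to a further nitrogen, N10, which bears one hydrogen and a methyl group of its own. The chain thus holds a nitrogen-nitrogen bond next to a carbon with two oxygen atoms on it.

Which bonds change in it? Two bonds break and two bonds form. C4-O5 breaks and the methoxy group leaves the carbon; N12-O5 forms and sets that same methoxy group on the nitrogen. N12-N10 breaks, and C4-N10 forms, which brings the methylamino group over to the carbon. C4 stays joined to N12 all the way. The methoxy oxygen goes from carbon to nitrogen, the methylamino nitrogen from nitrogen to carbon. At the transition state the reacting atoms C4, O5, N12 and N10 form a ring of four atoms.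

What is there at the end that was absent at the start? In the product `C[O:5][NH:12][C:4](C)(O)[NH:10]C`, C4 keeps its methyl and hydroxyl groups and now holds two nitrogen atoms, N10 and N12. The nitrogen-nitrogen bond is gone, and a nitrogen-oxygen bond links N12 to the methoxy group. Both sides are drawn free of formal charges, and every hydrogen sits on the atom that held it at the start.

How high is this barrier, and from where is it counted? Each barrier is counted from the minimum at the reactant end of the path; all stand at ωB97M-V/def2-TZVP on geometries from B3LYP-D3(BJ)/def2-SVP in the gas phase. Temperature 298.15 K; zero-point and thermal terms from the frequencies at B3LYP-D3(BJ)/def2-SVP. For the first reaction, in kcal/mol: 85.2 in electronic energy, 80.5 with zero-point energy, 81.0 as an enthalpy, 80.1 as a free energy (harmonic, 1 atm), 79.9 as a free energy (low modes after Grimme, 1 M).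

What goes into the second reaction? Its reactant is `C[C:1]1=[N:9]C[CH2:2]O1`. It is a ring of five atoms: one oxygen, one nitrogen and three carbons. C1 bears a methyl group outside the ring, is doubly bonded to N9 and singly bonded to the ring oxygen. N9 is joined to a methylene group of the ring, and that group is joined to C2. C2 is a methylene carbon too; it carries H2 and is joined to the ring oxygen.

Which bonds change here? One bond breaks and one bond forms. C2-H2 breaks and N9-H2 forms: the hydrogen moves from the carbon beside the oxygen to the nitrogen. C1-N9 drops to a single bond in the drawing. The product is `C[C:1]1=[O+][CH-:2]C[NH:9]1`. The ring stays closed, with the same five atoms in it. C1 is now drawn doubly bonded to the ring oxygen, which bears a positive formal charge, and C2, left with one hydrogen, bears a negative one. A pair of formal charges is there at the end that was absent at the start.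

How high is this barrier in the same five kinds of energy? For the second reaction, in kcal/mol: 83.3 in electronic energy, 79.5 with zero-point energy, 79.3 as an enthalpy, 79.9 as a free energy (harmonic, 1 atm), 79.9 as a free energy (low modes after Grimme, 1 M).

Where do the two stand relative to each other? To begin with the bonds that change, one or more of the bonds that form or break in the second reaction end at a hydrogen atom, in the first reaction none does; both start from one molecule and end as one. The drawings show a good deal besides. Each reaction keeps all its atoms, and each has among its named atoms a methyl-bearing carbon attached to both oxygen and nitrogen. The first reaction starts as an open chain and ends as one; the second reaction starts as a ring and ends as one. In the first reaction a methoxy group and a methylamino group each move to a new atom, and four bonds are involved. In the second reaction a single hydrogen moves, and a double bond shifts in the drawing. The first reaction's product is drawn uncharged, the second reaction's with two opposite formal charges.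

What does zero-point energy do to each barrier? By the computed frequencies, zero-point energy shifts the first reaction's barrier by -4.7 kcal/mol and the second reaction's by -3.8 kcal/mol; 0.9 kcal/mol lies between the two steps, and the lower one is the first reaction's.

What happens on the way from enthalpy to free energy? In the calculation, going from enthalpy to free energy (harmonic, 1 atm) moves the second reaction's barrier by +0.6 kcal/mol and the first reaction's by -0.9 kcal/mol: the second reaction's step is the higher by 1.5 kcal/mol.

How do the two zero-point steps stand among other computed reactions of their kinds? For the one, -4.7 kcal/mol is the first reaction's zero-point step; the 4,051 computed reactions from one molecule with no hydrogen among the atoms whose bonds form or break have a median of -1.8 kcal/mol, with the first tenth at -3.3 kcal/mol and the last at -0.8 kcal/mol: it lies below the first. The second reaction's zero-point step, -3.8 kcal/mol, lies between the first and the last tenth of the 2,900 computed reactions from one molecule with a hydrogen among the atoms whose bonds form or break: median -3.7 kcal/mol, first and last tenth -5.5 kcal/mol and -2.6 kcal/mol.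

What does the change of standard state bring? A move of the standard state from 1 atm to 1 M changes neither free-energy barrier: one species goes in and one saddle point comes out in each reaction.

How do the two barriers stand at the start and at the end of the five kinds of energy? Set side by side, the first reaction's barrier is the higher by 1.9 kcal/mol in electronic energy; in free energy (low modes after Grimme, 1 M) nothing is left of the gap: the two are equal.

Do the zero-point steps of this pair go the way of other pairs of this kind? The zero-point step is not the lower where a hydrogen is among the atoms whose bonds form or break: against the run of pairs of this kind, of which 81 in 100 show it.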